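In `CO[c:8]1[cH:7][cH:2]o[cH:9]1` a five-membered ring holds one oxygen atom, and the two carbons bonded to that oxygen are C2 and C9. A methoxy group sits on C8, directly next to C9, whereas C2 is joined to C7, which carries a hydrogen atom. In the second molecule, `c1coc(C[CH:6]=[O:5])n1`, C6 is double-bonded to O5, and C6 also carries one hydrogen atom and a methylene group that leads to an oxazole ring.

The carbonyl group can add across C2 and C9 in two ways. In the meta pairing C9-C6 and C2-O5 form, and in the para pairing C2-C6 and C9-O5 form. The reaction as drawn for the exo meta path is `CO[c:8]1[cH:7][cH:2]o[cH:9]1.c1coc(C[CH:6]=[O:5])n1>>CO[C:8]1=[CH:7][C@H:2]2O[C@@H:9]1[C@H:6](Cc1ncco1)[O:5]2`. Each pairing exists in an exo and an endo form, and this gives four paths: exo meta, endo meta, exo para and endo para. At the transition state of every path the reacting atoms form a ring of six atoms. On all four paths C8-C7 rises to a double bond, while C9-C8, C7-C2 and C6-O5 each drop to a single bond. The ring oxygen stays bonded to C2 and C9 and becomes a bridge between them.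

The forecaster reasoned that the methoxy group on C8 would make C9 the most nucleophilic carbon of the ring. It reasoned that C6 would be the electrophilic end of the carbonyl group and that O5 would be the nucleophilic end. The forecaster expected that bonding C9 to C6 and C2 to O5 would match these two polarizations. The forecaster expected that both meta paths would have barriers below both para paths. The forecaster pictured the oxazole ring of an endo path reaching over the five-membered ring and making contact with it. The forecaster expected that this contact would put the endo path slightly below the exo path within each pairing.

Unless something else is named, barriers are counted from the separated molecules and given in electronic energy, in the gas phase, at ωB97M-V/def2-TZVP//B3LYP-D3(BJ)/def2-SVP. The blind forecast that the barriers would rise in the order the endo meta path, the exo meta path, the endo para path and the exo para path does not hold: in rising order of the barrier in electronic energy above the separated molecules at ωB97M-V/def2-TZVP//B3LYP-D3(BJ)/def2-SVP in the gas phase: the exo meta path, 15.7 kcal/mol; the endo meta path, 17.2 kcal/mol; the endo para path, 21.1 kcal/mol; the exo para path, 22.8 kcal/mol.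

For the two meta paths, the exo meta path is favoured over the endo meta path, of the paths computed, and the barrier in electronic energy above the separated molecules at ωB97M-V/def2-TZVP//B3LYP-D3(BJ)/def2-SVP in the gas phase of the endo meta path lies 1.5 kcal/mol above that of the exo meta path. The para paths can be set against the same reference: the barrier in electronic energy above the separated molecules at ωB97M-V/def2-TZVP//B3LYP-D3(BJ)/def2-SVP in the gas phase of the endo para path lies 5.4 kcal/mol above that of the exo meta path, and the barrier in electronic energy above the separated molecules at ωB97M-V/def2-TZVP//B3LYP-D3(BJ)/def2-SVP in the gas phase of the exo para path lies 7.1 kcal/mol above that of the exo meta path. The four barriers cover a range of 7.1 kcal/mol between the lowest and the highest value of the barrier in electronic energy above the separated molecules at ωB97M-V/def2-TZVP//B3LYP-D3(BJ)/def2-SVP in the gas phase in the series.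

What do the four transition states look like? Bond orders are Wiberg bond orders in the IAO basis, at B3LYP-D3(BJ)/def2-SVP. In the meta pairing the carbon-carbon bond is C9-C6 and the carbon-oxygen bond is C2-O5. C9-C6 stands at 69% of its change in bond order at the transition state of the exo meta path, and C2-O5 stands at 37% of its change in bond order. That structure also has a synchronicity of 0.70 at the transition state of the exo meta path. The endo meta structure poses the question again for these two bonds: C9-C6 stands at 67% of its change in bond order at the transition state of the endo meta path, and C2-O5 stands at 37% of its change in bond order. It comes to a synchronicity of 0.71 at the transition state of the endo meta path.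

In the para pairing the carbon-carbon bond is C2-C6 and the carbon-oxygen bond is C9-O5. C2-C6 stands at 64% of its change in bond order at the transition state of the exo para path, and C9-O5 stands at 39% of its change in bond order. Its companion structure shows a synchronicity of 0.75 at the transition state of the endo para path, and C2-C6 stands at 66% of its change in bond order at the transition state of the endo para path, while C9-O5 stands at 40% of its change in bond order.

Read bond by bond, the meta structures give this: C9-C6 is further along than C2-O5 at the transition state of the exo meta path, and at the transition state of the endo meta path, C9-C6 is further along than C2-O5. The para structures give C2-C6 is further along than C9-O5 at the transition state of the exo para path, and at the transition state of the endo para path, C9-O5 is less advanced than C2-C6. As for the position of the saddle points along their paths, the transition state is central in all four paths.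

The products come next, each a bridged bicycle with the double bond between C8 and C7. In rising order of the reaction energy in electronic energy between the separate, relaxed molecules of the two sides at ωB97M-V/def2-TZVP//B3LYP-D3(BJ)/def2-SVP in the gas phase: the endo meta path, -7.5 kcal/mol, and the exo para path, -7.4 kcal/mol, and the exo meta path, -7.2 kcal/mol, and the endo para path, -6.5 kcal/mol, about the same.

A second set of barriers stands beside these, and for the meta pairing it holds a 13.7 kcal/mol barrier in electronic energy above the separated molecules at B3LYP-D3(BJ)/def2-SVP in the gas phase on the exo meta path and a 14.0 kcal/mol barrier in electronic energy above the separated molecules at B3LYP-D3(BJ)/def2-SVP in the gas phase on the endo meta path. For the para pairing it holds a 19.1 kcal/mol barrier in electronic energy above the separated molecules at B3LYP-D3(BJ)/def2-SVP in the gas phase on the endo para path and a 20.7 kcal/mol barrier in electronic energy above the separated molecules at B3LYP-D3(BJ)/def2-SVP in the gas phase on the exo para path.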